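`C=[C:4](C/[C:1](C)=[CH:8]\C)[CH:9]=O`

Read the drawing first. C4 carries the formyl carbon C9 and a methylene end, and one tether carbon links it to C1. C1 bears a methyl group and is double-bonded to C8, which bears a methyl group and a hydrogen. The step as drawn is `C=[C:4](C/[C:1](C)=[CH:8]\C)[CH:9]=O>>C=[C:4]1C[C@:1]1(C)[C@H:8](C)[CH:9]=O`. C4-C1 forms and C9-C8 forms, while C4-C9 breaks and C1-C8 drops to a single bond. The formyl group thus moves from C4 to C8. The drawn product holds a three-membered ring with the methylene end as an exocyclic double bond.

The forecaster assumed that the molecule would pay for all of this alone, with no charged or metal partner to help. It reasoned that a short tether would make closure between C1 and C4 the easiest event. The forecaster expected C4-C1 to change first, ahead of C9-C8. It reasoned that C4-C9 would then be poised to break, and that the formyl fragment would slide across to C8. The forecaster pictured C4-C9 cleavage and C9-C8 formation lagging in the later part of a single descent. That would make a path in two stages, with one transition state and a hidden second stage after it. The transition state should sit midway, with the new ring partly closed and the formyl group still on C4.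

Now to the calculation. For the energies that come, barriers are counted from the minimum at the reactant end of the path; unless something else is named they are given in electronic energy, in the gas phase, at B3LYP-D3(BJ)/def2-SVP. By bond order is meant the Wiberg bond order in the IAO basis.

Watch C4-C1, C9-C8 and C4-C9 on the way up: at 50% of the stretch of the path in which the bonds change the electronic energy at B3LYP-D3(BJ)/def2-SVP in the gas phase is 76.8 kcal/mol above the minimum at the reactant end of the path, with C4-C1 at 1.75 Å (bond order 0.50), C9-C8 at 1.81 Å (0.58), C4-C9 at 1.60 Å (0.83). Where does the transition state lie? The transition state comes at 62% of the stretch of the path in which the bonds change. The blind forecast that the transition state would be central holds: judged by how far the bond changes have come, the transition state is central.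

At that saddle point the calculation gives a barrier of 80.6 kcal/mol in electronic energy above the minimum at the reactant end of the path at B3LYP-D3(BJ)/def2-SVP in the gas phase. Beside it stands a barrier of 82.5 kcal/mol in electronic energy above the minimum at the reactant end of the path at ωB97M-V/def2-TZVP//B3LYP-D3(BJ)/def2-SVP in the gas phase. As to height, the blind forecast of 47.0 kcal/mol for the barrier in electronic energy above the minimum at the reactant end of the path at B3LYP-D3(BJ)/def2-SVP in the gas phase came out 33.6 kcal/mol too low.

Do the bonds change together or one after the other? Along the path C4-C1 changes before C4-C9. Along the path C4-C9 lags behind C9-C8. Turning to the two new bonds, the blind forecast that C4-C1 would change before C9-C8 along the path has the bond orders on the way up leaning against it: they put C9-C8 ahead, though C4-C1 is slightly the shorter bond there, and neither leads by enough on every measure for a firm call. The forecast that the path would run in two stages does not hold: along the path the bonds change in one stage.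

The bond to read now is C4-C9: at 98% of the stretch of the path in which the bonds change the electronic energy at B3LYP-D3(BJ)/def2-SVP in the gas phase is 42.4 kcal/mol above the minimum at the reactant end of the path, with C4-C1 at 1.46 Å (bond order 0.94), C9-C8 at 1.58 Å (0.92), C4-C9 at 2.27 Å (0.08). The point at 98% of that stretch is not the path's end: its energy stands 21.0 kcal/mol above the minimum at the product end of the path. The step carries a reaction energy of 21.4 kcal/mol in electronic energy between the minima at the two ends of the path at B3LYP-D3(BJ)/def2-SVP in the gas phase.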